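How long are the forming and the breaking bond at the transition state of this step, and how high is its barrier?

The step as drawn is `O=C1CN(c2c[n:8][nH]c(=O)c2Cl)CCN1CC1CCOCC1.Fc1ccc([CH2:7][Br:3])cc1>>O=C1CN(c2c[n+:8]([CH2:7]c3ccc(F)cc3)[nH]c(=O)c2Cl)CCN1CC1CCOCC1.[Br-:3]`. What happens here is a displacement of halide from an alkyl halide by a pyridine-type nitrogen.

The answer begins with the structures. The substrate carries N8 in a six-membered ring, and directly beside N8 in that ring stands a second nitrogen, which bears a hydrogen. Next to this second nitrogen comes a carbonyl carbon, and then a carbon that bears chlorine. On the other side of N8 stands a ring carbon with one hydrogen, and beside it the ring carbon bonded to the nitrogen of a six-membered lactam ring. In the fluorobenzyl bromide, C7 is a methylene carbon bonded to Br3 and to the fluorinated benzene ring.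

Comparing the two sides, N8-C7 forms and C7-Br3 breaks. In the product, N8 carries a formal positive charge and Br3 is bromide.

Three things remain open. How far apart are the reacting atoms at the saddle point? Do N8, C7 and Br3 stand in a line there? Which partner gives electrons?

The fluorobenzyl bromide has C7-Br3 at 1.96 Å at the start of the path. The optimised saddle point shows lengths of 1.86 Å for N8-C7 and 2.67 Å for C7-Br3 in the transition structure. The product has N8-C7 at 1.47 Å at the product end. As for the line of atoms, the calculation gives N8-C7-Br3 at 165° in the transition state.

How far has each bond changed? Here charges and Wiberg bond orders are from GFN2-xTB. The saddle point carries an N8-C7 bond order of 0.43 at the transition state and a C7-Br3 bond order of 0.36. On the electrons, the substrate has given up charge at the saddle point, and the fluorobenzyl bromide has taken up charge at the transition state.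

That leaves the height. For the energy, counting starts at the separate molecules, with gas-phase electronic energy, if nothing else is said. Energies and geometries stem from OrbMol v2, a neural network potential. The step has a barrier that comes to 32.7 kcal/mol. The barrier is that of a single initial conformer. The potential aims to copy ωB97M-V with def2-TZVPD.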